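Two bonds have to be made in `COC(=O)[CH:1]=[N+:9]=[N-:4].CC[C:3](C)=[CH2:2]>>CC[C@@:3]1(C)[C@H:1](C(=O)OC)[N:9]=[N:4][CH2:2]1`: C1-C3 and N4-C2. The step drawn here, read from left to right, is a 1,3-dipolar cycloaddition of a diazo compound to an alkene. The left side holds two molecules. The diazo compound is methyl diazoacetate: C1 carries one hydrogen and the methyl ester group and is doubly bonded to N9, which has a formal positive charge and is doubly bonded in turn to the terminal N4, with a formal negative charge. In the alkene, C2 is a methylene end doubly bonded to C3, and C3 carries a methyl group and an ethyl group. The right side holds one molecule, with no formal charges: a five-membered ring in which C1 is bonded to C3, C3 to C2, C2 to N4, N4 to N9, and N9 to C1. The new bond C1-C3 joins the carbon with the ester group to the carbon with the methyl and ethyl groups, and the new bond N4-C2 joins the terminal nitrogen to the methylene end. C1-N9 drops to a single bond, and C3-C2 drops to a single bond. No pair of atoms bonded on the left stands unbonded on the right. C1 and C3 are stereocentres of the product, each drawn with a defined configuration. A reaction energy is the difference between the separate, relaxed molecules of the two sides; one set of geometries, optimised at B3LYP-D3(BJ)/def2-SVP, serves both levels; the energies are electronic, in the gas phase. The reaction energy of this step is -24.6 kcal/mol at B3LYP-D3(BJ)/def2-SVP, -30.5 kcal/mol at ωB97M-V/def2-TZVP; the shift is -5.9 kcal/mol. In this class, with 719 steps counted, the median shift is -5.9 kcal/mol, with eight of ten between -7.4 kcal/mol and -4.4 kcal/mol; among those counted, this step lies inside that span. For a further step of this class, the reaction energy at ωB97M-V/def2-TZVP is estimated as the one at B3LYP-D3(BJ)/def2-SVP less 5.9 kcal/mol; the margin is 1.5 kcal/mol, that span's farthest reach from its median; the margin tells how well the one level can stand in for the other in this class, not how accurate either is. Worked on this step, -24.6 kcal/mol less 5.9 kcal/mol makes -30.5 kcal/mol: the value at ωB97M-V/def2-TZVP, to the tenth.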